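As drawn, each reacting atom can be described by what it carries. In the azide `N#CC[N:4]=[N+:1]=[N-:6]`, N4 bears a cyanomethyl group, a methylene carbon with a cyano group on it, while N1 in the middle of the chain and N6 at its end carry no substituent. N1 is drawn with a formal positive charge and N6 with a formal negative charge. In the alkene `CCO[C:9](C)=[CH2:5]`, C9 bears an ethoxy group, attached through its oxygen, and a methyl group. C5, at the other end of the double bond, is a methylene end with two hydrogens. Neither molecule contains a ring, and neither has a stereocentre as drawn.

The whole step is written `N#CC[N:4]=[N+:1]=[N-:6].CCO[C:9](C)=[CH2:5]>>CCO[C@@:9]1(C)[N:6]=[N:1][N:4](CC#N)[CH2:5]1`. In it, the N4-C5 bond forms between the substituted nitrogen of the azide and the methylene end of the alkene, and the N6-C9 bond forms between the terminal nitrogen and the carbon that bears the ethoxy and methyl groups. As drawn, the N4-N1 bond drops to a single bond, and the C5-C9 bond drops to a single bond.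

The product `CCO[C@@:9]1(C)[N:6]=[N:1][N:4](CC#N)[CH2:5]1` is a triazoline, a five-membered ring of three nitrogens and two carbons, running C9, N6, N1, N4, C5 and back to C9. Its drawn double bond lies between N6 and N1, and the formal charges of the azide are gone. The cyanomethyl group stays on N4, now a ring nitrogen with three single bonds, and its cyano group stands one carbon away from the ring. C5 is the ring methylene between N4 and C9. The ethoxy and methyl groups stay on C9, which now has four different neighbours and is drawn with one configuration.

A card of this reaction's class is counted over 46 reactions that we have computed ourselves, each with a path that joins its two ends; each is, as drawn, a 1,3-dipolar cycloaddition of an azide to an alkene; all of them are computed here along the path that bonds the substituted carbon of the alkene to the terminal nitrogen of the azide, and pair an azide with a 1,1-disubstituted alkene. A barrier counts from the separated molecules; all energies are electronic, at ωB97M-V/def2-TZVP//B3LYP-D3(BJ)/def2-SVP in the gas phase. The card's barriers have a median of 19.2 kcal/mol; eight of ten lie between 15.7 kcal/mol and 22.0 kcal/mol. Tried on its own members, each left out in turn, the median of the others misses the calculated barrier by 2.5 kcal/mol on the mean; 33% of these estimates lie within two kcal/mol. The card's estimate for this reaction, made without it, comes to 19.2 kcal/mol. Computed for this reaction itself, the barrier is 23.3 kcal/mol. This barrier lies over the upper end of the span in which eight of ten of the card's barriers lie. At 4.1 kcal/mol too low, the estimate's miss is larger than the card's mean error of 2.5 kcal/mol. At the saddle point, for N4-C5 the card's middle eight tenths run from 2.02 Å to 2.18 Å, the card's estimate is 2.12 Å, the calculated length 2.14 Å; for N6-C9 the card's middle eight tenths run from 2.14 Å to 2.28 Å, the card's estimate is 2.19 Å, the calculated length 2.18 Å. As judged by how far its bonds have changed, the saddle point is early.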